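You are looking at this drawing, `C/C(C1CCC1)=[C:3]1/[CH2:1][C:7](=O)[O:2]1>>CC(C1CCC1)=[C:3]=[O:2].O=[C:7]=[CH2:1]`, and the groups on the reacting atoms are the place to begin.

As drawn, from left to right, this step is a [2+2] cycloreversion of a 4-alkylidene beta-lactone to two ketenes.

What do you have on the left? One molecule, `C/C(=[C:3]1/[CH2:1][C:7](=O)[O:2]1)C1CCC1`, and it holds a four-membered ring. What sits on C3? The alkylidene group, with its methyl and cyclobutyl groups, joined to C3 by a double bond that runs out of the ring. And next to C3? On one side stands C1, a methylene carbon with two hydrogens; on the other stands O2, the ring oxygen, which links C3 to C7. C7 is the carbonyl carbon of the lactone.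

What do you have on the right? Two molecules: `CC(=C=O)C1CCC1`, the ketene that carries the methyl and cyclobutyl groups, and `C=C=O`, the plain ketene with a methylene end.

Which bonds are gone? C1-C3 breaks, and C7-O2 breaks, and those are the two ring bonds that lie opposite each other. Which bonds are new on the product side? C1-C7 rises to a double bond, and O2-C3 rises to a double bond. Where do the reacting atoms end up? C3 is the central carbon of the substituted ketene, with O2 as its oxygen, and C7 is the central carbon of the plain ketene, with C1 as its methylene end.

In this class one molecule becomes two; for both reaction energies the reactant side's energy is taken off the product side's: a difference between the separate, relaxed molecules of the two sides; the geometries, the harmonic frequencies and the energies all come from one level, B3LYP-D3(BJ)/def2-SVP in the gas phase; each species counts as an ideal gas at 1 atm, 298.15 K.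

This step has an electronic reaction energy of 30.6 kcal/mol; in free energy it stands at 13.6 kcal/mol: a correction of -17.0 kcal/mol.

The entropy term alone comes to -13.5 kcal/mol: two molecules move and turn freely where one did, and what was vibration is now free motion; the remaining -3.5 kcal/mol of the correction comes from zero-point energy and thermal enthalpy.

Taking every class together, over 8,144 computed steps in which one molecule becomes two, none larger than 24 non-hydrogen atoms, around a median of -15.1 kcal/mol, four in five of the corrections lie from -17.1 kcal/mol to -13.3 kcal/mol; where no class is known, take 15.1 kcal/mol off the electronic reaction energy and keep a margin of 2.0 kcal/mol. That margin comes from the steps counted, most of which lose a small molecule, and does not hold for every class: many steps that split a molecule take off about 18 kcal/mol.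

Among 54 counted steps of this class the median correction is -17.2 kcal/mol; -17.7 kcal/mol to -16.9 kcal/mol holds four in five; the step told here stands inside that range.

On a further step of the class the estimate of the reaction energy in free energy is its electronic reaction energy less 17.2 kcal/mol, give or take 0.5 kcal/mol (how far that range reaches from its median); the margins told here describe the correction's spread, not the reaction energy's accuracy.

Worked on this step, the rule by the count of molecules gives 15.5 kcal/mol; computed: 13.6 kcal/mol; 1.9 kcal/mol apart, inside the count's margin of 2.0 kcal/mol.

By the class's rule the estimate is 30.6 kcal/mol less 17.2 kcal/mol, or 13.4 kcal/mol: a gap of 0.2 kcal/mol to the computed 13.6 kcal/mol, inside that rule's margin of 0.5 kcal/mol; the nearer estimate is the class's.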